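The forecaster thought of one atom at once. I put down what it saw: `C/[C:3](=[N:5]\c1ccoc1)[O:1][c:8]1ccccc1>>C[C:3]([N:5](c1ccoc1)[c:8]1ccccc1)=[O:1]`. The step drawn here, read from left to right, is a Chapman rearrangement. The atom is C8, a ring carbon of the phenyl group. On the left C8 is bonded to O1. On the right it is bonded to N5. C3 carries the methyl group and is bonded to both O1 and N5. N5 also carries the furan ring. I fix the changes now. C8-N5 forms. C8-O1 breaks. O1-C3 rises to a double bond. C3-N5 drops to a single bond. I commit to that reading and move on.

Now the forecast, step by step. The forecaster reasoned that the lone pair on N5 attacks C8 while O1 leaves. It pictured a ring of C3, N5, C8 and O1 at the transition state. The forecaster thought that C8 would pucker and pass negative charge into the phenyl ring. The forecaster reasoned that the phenyl ring has no electron-withdrawing group to take up that charge, and that the barrier should suffer for it. It expected the furan ring to weaken N5 a little as a nucleophile. It judged the methyl group on C3 to be electronically neutral. The forecaster inferred a figure for the barrier from these points. The forecaster argued that the ring would force both partial bonds to stretch to a like extent. It expected C8-N5 and C8-O1 to sit beyond their equilibrium lengths, each with its own figure. It concluded that the transition state should be central.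

So I have three things to settle: a barrier, two lengths, a position. I take them in turn.

What sort of path is this? The path runs in one stage. The transition state has a single imaginary frequency of 604i cm-1. Now I need an energy. What follows is electronic energy at ωB97M-V/def2-TZVP on geometries from B3LYP-D3(BJ)/def2-SVP in the gas phase wherever nothing else is named, with each barrier counted from the minimum at the reactant end of the path. How high is the climb? In the calculation it comes out as a 42.9 kcal/mol barrier in electronic energy above the minimum at the reactant end of the path at ωB97M-V/def2-TZVP//B3LYP-D3(BJ)/def2-SVP in the gas phase. The blind forecast of 38.0 kcal/mol for the barrier in electronic energy above the minimum at the reactant end of the path at ωB97M-V/def2-TZVP//B3LYP-D3(BJ)/def2-SVP in the gas phase lies 4.9 kcal/mol under the calculated value. The two ends of the path are then separated by a reaction energy of -15.6 kcal/mol in electronic energy between the minima at the two ends of the path at ωB97M-V/def2-TZVP//B3LYP-D3(BJ)/def2-SVP in the gas phase.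

Next I go to the bonds at C8. What about the bond being lost? It starts with C8-O1 at 1.39 Å at the reactant end of the path. The optimised structure of the transition state has C8-O1 at 1.76 Å at the transition state. The forecast of 1.85 Å for C8-O1 is 0.09 Å longer than the calculated value and counts as a hit. Now the new bond. The product has C8-N5 at 1.43 Å at the product end of the path, and the transition state has C8-N5 at 1.87 Å at the transition state. The forecast of 1.95 Å for C8-N5 is 0.08 Å longer than the calculated value and counts as a hit.

Lengths alone leave my last question open. How far have the bonds come? The bond orders are of Wiberg's kind, in the IAO basis and the charges are IAO charges, at B3LYP-D3(BJ)/def2-SVP. O1 has -0.31 e on O1 at the reactant end of the path, then -0.39 e on O1 at the transition state. N5 has -0.32 e on N5 at the reactant end of the path, then -0.23 e on N5 at the transition state. At the migrating carbon the calculation has C8-N5 with a bond order of 0.49 and C8-O1 with a bond order of 0.53. Around C3 I find O1-C3 with a bond order of 1.32 and C3-N5 with a bond order of 1.48. I convert the first pair into progress. C8-N5 has made 47% of its change in bond order. C8-O1 has made 46% of its change in bond order. The two forming and breaking bonds have made 47% of their change in bond order on average, with a synchronicity of 0.98 at the transition state. The blind forecast that the transition state would be central holds: the saddle point is central.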